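Question: for the rearrangement of `C=COCC(=C)SC` into `C=C(CCC=O)SC`, how high is the barrier, and how far does the number differ among the levels applied to the optimised structures?

Read the structures as drawn. With labels the reaction is `CS[C:8]([CH2:9][O:3][CH:2]=[CH2:1])=[CH2:6]>>CS[C:8](=[CH2:9])[CH2:6][CH2:1][CH:2]=[O:3]`. O3 links the vinyl group C1-C2 to the methylene carbon C9. C9 is attached to C8, which carries the methylthio group and is doubly bonded to the terminal methylene C6. The chain C1, C2, O3, C9, C8, C6 thus has a terminal methylene at each end. In the product C1 is joined to C6, and O3 has left C9.

One bond, C1-C6, forms. One bond, O3-C9, breaks. C2-O3 rises to a double bond, giving the aldehyde group. C9-C8 rises to a double bond, giving a terminal alkene that still carries the methylthio group on C8. C1-C2 drops to a single bond. C8-C6 drops to a single bond. At the saddle point the reacting atoms form a ring of six atoms, in the boat shape.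

How high is this saddle point? As a convention for all energies, barriers are counted from the reactant at its lowest located minimum; unless something else is named they are given in electronic energy, in the gas phase, at B3LYP-D3(BJ)/def2-SVP. At the level of the geometry the calculation finds a barrier in electronic energy above the reactant at its lowest located minimum at B3LYP-D3(BJ)/def2-SVP in the gas phase that comes to 30.1 kcal/mol. The step ends with a reaction energy of -19.0 kcal/mol in electronic energy between the separate, relaxed molecules of the two sides at B3LYP-D3(BJ)/def2-SVP in the gas phase.

What do the remaining levels give as single points on these optimised structures? Take the one with the same basis set to begin with: it yields a barrier in electronic energy above the reactant at its lowest located minimum at PBE0-D3(BJ)/def2-SVP//B3LYP-D3(BJ)/def2-SVP in the gas phase that comes to 32.8 kcal/mol. As for the shift, set against B3LYP-D3(BJ)/def2-SVP, PBE0-D3(BJ)/def2-SVP//B3LYP-D3(BJ)/def2-SVP raises the barrier, counted from the reactant at its lowest located minimum, by 2.8 kcal/mol, both in electronic energy in the gas phase. Its companion is a reaction energy of -20.3 kcal/mol in electronic energy between the separate, relaxed molecules of the two sides at PBE0-D3(BJ)/def2-SVP//B3LYP-D3(BJ)/def2-SVP in the gas phase.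

Next come two levels that share another basis set. One of them has a barrier in electronic energy above the reactant at its lowest located minimum at M06-2X/6-311+G(d,p)//B3LYP-D3(BJ)/def2-SVP in the gas phase that comes to 35.5 kcal/mol. Here set against B3LYP-D3(BJ)/def2-SVP, M06-2X/6-311+G(d,p)//B3LYP-D3(BJ)/def2-SVP raises the barrier, counted from the reactant at its lowest located minimum, by 5.5 kcal/mol, both in electronic energy in the gas phase. The other has a barrier in electronic energy above the reactant at its lowest located minimum at ωB97X-D/6-311+G(d,p)//B3LYP-D3(BJ)/def2-SVP in the gas phase that comes to 34.9 kcal/mol. For it, set against B3LYP-D3(BJ)/def2-SVP, ωB97X-D/6-311+G(d,p)//B3LYP-D3(BJ)/def2-SVP raises the barrier, counted from the reactant at its lowest located minimum, by 4.8 kcal/mol, both in electronic energy in the gas phase.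

The remaining level returns a barrier in electronic energy above the reactant at its lowest located minimum at ωB97M-V/def2-TZVP//B3LYP-D3(BJ)/def2-SVP in the gas phase that comes to 35.1 kcal/mol. In this case set against B3LYP-D3(BJ)/def2-SVP, ωB97M-V/def2-TZVP//B3LYP-D3(BJ)/def2-SVP raises the barrier, counted from the reactant at its lowest located minimum, by 5.0 kcal/mol, both in electronic energy in the gas phase.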